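A: Take the groups around the reacting atoms in `CC(C)(c1cccc(C#N)c1)[CH:1]=[O+:6][BH3-:5]>>CC(C)(c1cccc(C#N)c1)[CH2:1][O:6][BH2:5]`. C1 carries one hydrogen and a double bond to O6, and its remaining neighbour is a quaternary carbon with two methyl groups and a benzene ring. The ring, six-membered as drawn, bears a cyano group meta to that quaternary carbon.

B: And at the far end of the carbon-oxygen bond?

A: O6 bears a formal plus charge and is joined to B5, which holds three hydrogens and a formal minus charge. The two formal charges cancel, so the structure is neutral overall. The reacting atoms make up one chain inside a single molecule: C1, O6, B5, H5.

B: What is different on the product side?

A: In `[BH2:5][O:6][CH2:1]C(C)(C)c1cccc(C#N)c1` C1 carries the former H5 beside its original hydrogen, so it is now a methylene carbon. O6 and B5 carry no formal charge there, and B5 holds two hydrogens.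

B: So H5 starts on B5 and ends on C1, two bonds along the chain. What does that leave at C1?

A: C1 then has four single bonds: to the quaternary carbon, to its two hydrogens and to O6.

B: Does the aryl part take any share in the drawn change?

A: The ring, the cyano group and both methyl groups appear unchanged on both sides of the arrow, and none of their atoms carries a label. O6 keeps C1 and B5 as its neighbours throughout.

A: Each number in a solvent rests on single points at the gas-phase geometries, in electronic energy at B3LYP-D3(BJ)/def2-SVP, and is set against the gas phase; the barrier is counted from the minimum at the reactant end of the path; up to 0.5 kcal/mol counts as about the same. In the calculation the step has a barrier of 14.8 kcal/mol in the gas phase.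

B: The reactant end of this path is the structure with three hydrogens on B5.

A: With the conductor-like model, acetonitrile raises the barrier by 3.5 kcal/mol; toluene raises it by 2.0 kcal/mol.

B: With SMD, acetonitrile raises the barrier by 4.1 kcal/mol; toluene raises it by 1.9 kcal/mol.

A: For acetonitrile SMD leaves the barrier 0.6 kcal/mol above the conductor-like model's, the larger of the two gaps between the models.

B: Charges are IAO charges.

A: The named atoms are C1, the carbon of the carbon-oxygen double bond, O6, the oxygen on boron, B5, the boron, and H5, the hydrogen that changes partners: H5-C1 forms, B5-H5 breaks, C1-O6 drops to a single bond, and B5-O6 is drawn single on both sides.

B: The named atoms bear 0.14 e more charge, whatever its sign, at the transition state than at the reactant end of the path. Of every 100 steps computed alike whose named atoms bear over 0.10 e more charge, signs aside, at the transition state, acetonitrile in the conductor-like model lowers the barrier in 62, leaves it about the same in 21 and raises it in 17: this step is one of the 17 with the higher barrier; in SMD acetonitrile raises this step's barrier.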